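How does this azide line up on this alkene, and what barrier does each orientation have?

Good question, and we can begin with the drawings, before any energy comes in. The azide is `N#Cc1ccc([N:2]=[N+:8]=[N-:9])cc1`: a chain of three nitrogens, N2, N8 and N9, joined to a benzene ring through N2, with a cyano group on the ring carbon para to that nitrogen. N2 carries the aryl group, and N9 at the far end of the chain carries no substituent. The alkene is `C/[CH:4]=[CH:5]\OC(F)(F)F`. Each of its two reacting carbons holds one hydrogen and one group: C4 has a methyl group, and C5 has a trifluoromethoxy group attached through oxygen.

The two ends of the azide can meet the two ends of the alkene in two ways, and either way a ring of five atoms results, holding N2, N8, N9, C4 and C5. On one path N2-C5 and N9-C4 form, which puts the trifluoromethoxy-bearing carbon at the substituted nitrogen: `N#Cc1ccc([N:2]=[N+:8]=[N-:9])cc1.C/[CH:4]=[CH:5]\OC(F)(F)F>>C[C@H:4]1[N:9]=[N:8][N:2](c2ccc(C#N)cc2)[C@H:5]1OC(F)(F)F`. On the other path N2-C4 and N9-C5 form, which puts that carbon at the terminal nitrogen: `N#Cc1ccc([N:2]=[N+:8]=[N-:9])cc1.C/[CH:4]=[CH:5]\OC(F)(F)F>>C[C@@H:4]1[N:2](c2ccc(C#N)cc2)[N:8]=[N:9][C@@H:5]1OC(F)(F)F`. Two bonds form on each path. On each, C4-C5 drops to a single bond, and N2-N8 drops to a single bond as well.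

Now, what would one expect from the structures alone? The forecaster reasoned that the cyano group would drain electron density from the azide and leave it the poorer partner. It reasoned that the oxygen on C5 would push density onto C4 and make C4 the nucleophilic end. The forecaster expected that C5 would tolerate building positive character, with N2 closing onto it while C4 would approach N9. The forecaster expected that the path with the trifluoromethoxy-bearing carbon at substituted nitrogen would have the lower barrier.

Unless something else is named, an energy here is an electronic energy at ωB97M-V/def2-TZVP on geometries from B3LYP-D3(BJ)/def2-SVP in the gas phase and a barrier is counted from the separated molecules. The blind forecast that the trifluoromethoxy-bearing carbon at substituted nitrogen path would have the lower barrier does not hold: the barrier in electronic energy above the separated molecules at ωB97M-V/def2-TZVP//B3LYP-D3(BJ)/def2-SVP in the gas phase on the trifluoromethoxy-bearing carbon at terminal nitrogen path, 22.0 kcal/mol, and that on the trifluoromethoxy-bearing carbon at substituted nitrogen path, 21.0 kcal/mol, are about the same.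

Set side by side, the barrier in electronic energy above the separated molecules at ωB97M-V/def2-TZVP//B3LYP-D3(BJ)/def2-SVP in the gas phase of the trifluoromethoxy-bearing carbon at substituted nitrogen path and that of the trifluoromethoxy-bearing carbon at terminal nitrogen path lie 1.0 kcal/mol apart, which counts as about the same. The trifluoromethoxy-bearing carbon at substituted nitrogen path and the trifluoromethoxy-bearing carbon at terminal nitrogen path lie too close to name a winner.

Next, let us look inside the two saddle points, where the reacting atoms form a ring of five atoms on both paths. The charges are IAO charges and the bond orders are of Wiberg's kind, in the IAO basis, at B3LYP-D3(BJ)/def2-SVP. Begin by measuring the two forming bonds on each path. N2-C5 at the transition state of the trifluoromethoxy-bearing carbon at substituted nitrogen path, 2.20 Å, is longer than N9-C4, 2.05 Å. N2-C4 at the transition state of the trifluoromethoxy-bearing carbon at terminal nitrogen path, 2.19 Å, is longer than N9-C5, 2.08 Å. And how far along the path do these structures stand? The transition state is early in both paths.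

Now the charges. At the azide ends, the two paths are about the same in the charge on N2 and the charge on N9, all at the transition state. Over at the alkene carbons, the calculation has C5 with a charge of 0.07 e at the transition state of the trifluoromethoxy-bearing carbon at substituted nitrogen path and C4 with a charge of -0.13 e. Beside these stand C5 with a charge of 0.03 e at the transition state of the trifluoromethoxy-bearing carbon at terminal nitrogen path and C4 with a charge of -0.09 e.

Beyond the saddle points, each path ends in its own ring, `C[C@H]1N=NN(c2ccc(C#N)cc2)[C@H]1OC(F)(F)F` on one and `C[C@H]1[C@@H](OC(F)(F)F)N=NN1c1ccc(C#N)cc1` on the other. The reaction energy in electronic energy between the separate, relaxed molecules of the two sides at ωB97M-V/def2-TZVP//B3LYP-D3(BJ)/def2-SVP in the gas phase on the trifluoromethoxy-bearing carbon at terminal nitrogen path, -29.6 kcal/mol, is higher than that on the trifluoromethoxy-bearing carbon at substituted nitrogen path, -33.5 kcal/mol.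

To see how far the gap hangs on the method, note that the barrier in electronic energy above the separated molecules at B3LYP-D3(BJ)/def2-SVP in the gas phase on the trifluoromethoxy-bearing carbon at terminal nitrogen path, 15.6 kcal/mol, is higher than that on the trifluoromethoxy-bearing carbon at substituted nitrogen path, 14.2 kcal/mol.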